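Faced with `C[C:2]1=[C:4](Oc2ccccc2)[O:7][C:1](=[O:9])[C:10]1=[O:6]>>C[C:2]([C:4](Oc1ccccc1)=[O:7])=[C:10]=[O:6].[C-:1]#[O+:9]`, the forecaster thought of C1 leaving the ring with O9 attached. As drawn, from left to right, this step is a loss of carbon monoxide from a furan-2,3-dione to an alpha-oxoketene.

What can be read off the drawing before anything is computed? The reactant holds one five-membered ring. Going round it from the carbon with the methyl group, C2 is double-bonded to C4, C4 carries the phenoxy group and O7, O7 is joined to C1, C1 carries O9 as a carbonyl, and C10 carries O6 as a second carbonyl and closes the ring back to C2. So C1-C10 joins two carbonyl carbons, and O7-C1 joins the ring oxygen to a carbonyl carbon. Two bonds break, O7-C1 and C1-C10, and both end at the same carbon. On the product side, C2-C4 drops to a single bond, O7-C4 rises to a double bond, C10-C2 rises to a double bond and C1-O9 rises to a triple bond. The open question is how the two breaking bonds share the work.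

The forecaster reasoned that a bond between two carbonyl carbons would be inherently weak. It reasoned that donation from O7 into the C1 carbonyl would stiffen O7-C1. The forecaster expected C1-C10 to be clearly more broken than O7-C1 at the transition state. It expected O7 to stay attached to C1 until late. The forecaster pictured one breaking bond ahead of the other and the ketene not yet formed. It concluded that the transition state would sit midway in overall progress. The forecaster reasoned that the stability of departing carbon monoxide would keep the barrier down.

Each of these claims needs its own number. What has to be known about O7-C1 is how long it has become at the top of the path. The path begins with O7-C1 measuring 1.41 Å at the reactant end of the path and arrives at O7-C1 measuring 2.12 Å at the transition state. The forecast of 1.62 Å for O7-C1 was 0.50 Å too short. The same question goes to the other breaking bond. Here the calculation has C1-C10 measuring 1.56 Å at the reactant end of the path, and then C1-C10 measuring 2.00 Å at the transition state. The forecast of 2.10 Å for C1-C10 was 0.10 Å too long, which counts as a hit.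

A length is still an indirect answer. How much of each bond is left? The bond orders are of Wiberg's kind, in the IAO basis and the charges are IAO charges, at B3LYP-D3(BJ)/def2-SVP. The bond order of O7-C1 at the transition state, 0.21, is smaller than that of C1-C10, 0.41. What of the other bonds in the drawing? Inside the ring the calculation reports an O7-C4 bond order of 1.56 at the transition state, a C10-C2 bond order of 1.44 and a C2-C4 bond order of 1.15. Outside the ring stand a C1-O9 bond order of 2.41 and a C10-O6 bond order of 1.89. The atoms of the breaking bonds carry charges as well. The structures hold O7 with a charge of -0.33 e at the reactant end of the path and O7 with a charge of -0.45 e at the transition state. For the leaving carbon there are C1 with a charge of 0.47 e at the reactant end of the path and C1 with a charge of 0.30 e at the transition state.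

Bond orders at one point still leave the motion open, so what share of its whole change has each breaking bond covered? O7-C1 stands at 79% of its change in bond order, and C1-C10 stands at 53% of its change in bond order. The forecast that C1-C10 would be clearly more broken than O7-C1 does not hold. The two breaking bonds have made 66% of their change in bond order on average, and the calculation has a synchronicity of 0.81 at the transition state. In which sequence does this happen? The path has a single stage, and along the path O7-C1 changes before C1-C10. So O7 lets go of C1 earlier than the forecaster expected. And the place of the saddle point along the path? The blind forecast that the transition state would be central does not hold: the saddle point is late.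

That leaves the energy, which no length can supply. Unless something else is named, an energy here is an electronic energy at ωB97M-V/def2-TZVP on geometries from B3LYP-D3(BJ)/def2-SVP in the gas phase, and a barrier is counted from the minimum at the reactant end of the path. What does the step cost between its two ends? The step comes out with a reaction energy of 3.0 kcal/mol in electronic energy between the minima at the two ends of the path at ωB97M-V/def2-TZVP//B3LYP-D3(BJ)/def2-SVP in the gas phase. How high is the barrier, and how much does that figure move from one method to another? The barrier in electronic energy above the minimum at the reactant end of the path in the gas phase, always with the saddle point and the minima on both sides as optimised at B3LYP-D3(BJ)/def2-SVP, comes to 20.6 kcal/mol at B3LYP-D3(BJ)/def2-SVP, 21.6 kcal/mol at M06-2X/6-31G(d), 21.0 kcal/mol at ωB97X-D/6-311+G(d,p), 22.0 kcal/mol at ωB97X-D/def2-TZVP and 19.8 kcal/mol at ωB97M-V/def2-TZVP. The blind forecast of 33.0 kcal/mol for the barrier in electronic energy above the minimum at the reactant end of the path at ωB97M-V/def2-TZVP//B3LYP-D3(BJ)/def2-SVP in the gas phase was 13.2 kcal/mol too high.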